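Look at this step with me: `COc1ccccc1[CH2:1][CH2:7][Se@:3](C)=[O:8]>>COc1ccccc1[CH:1]=[CH2:7].C[Se:3][OH:8]`. The forecaster thought of one cyclic transition state in which O8 would reach for H1 on C1 as selenium departed from C7. The step drawn here, read from left to right, is a selenoxide syn elimination.

Read the drawing before anything else. Selenium carries a methyl group, the oxygen O8 and a two-carbon chain. C7 is the chain carbon on selenium, and C1 is the chain carbon on the aryl ring, which has a methoxy group in the ortho position. Going from left to right, H1-O8 forms, H1-C1 breaks and C7-Se3 breaks, while C1-C7 rises to a double bond and Se3-O8 drops to a single bond.

What height of barrier should you guess from that alone? The forecaster reasoned that the new double bond would be conjugated with the ring, and that this should ease the barrier. The methoxy group was expected to stabilise partial positive character at C1, a mistaken premise, since C1 gives up a proton and so tends towards partial negative character. The methyl group on selenium was thought to leave the cyclic arrangement easy to reach. The forecaster arrived at a figure for the barrier from these thoughts.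

And the lengths? The forecaster pictured H1 sitting between C1 and O8, with H1-O8 somewhat stretched against its length in the product. The forecaster reasoned that a weak carbon-selenium bond would lengthen readily once carbanion-like character began at C7, but mistook the carbon: any such character belongs at C1, which loses the proton. The forecaster judged that the transition state would be central, with the hydrogen transfer part way done and C7-Se3 partly broken.

Now open the calculation. One convention comes along with it: unless something else is named, an energy here is an electronic energy at ωB97M-V/def2-TZVP on geometries from B3LYP-D3(BJ)/def2-SVP in the gas phase and a barrier is counted from the reactant at its lowest located minimum. Compare the two ends of the step, and you have a reaction energy of 3.7 kcal/mol between the separate, relaxed molecules of the two sides, in electronic energy at ωB97M-V/def2-TZVP//B3LYP-D3(BJ)/def2-SVP in the gas phase. And the pass between them? The calculation gives a barrier that comes to 25.4 kcal/mol above the reactant at its lowest located minimum, in electronic energy at ωB97M-V/def2-TZVP//B3LYP-D3(BJ)/def2-SVP in the gas phase. The blind forecast of 21.0 kcal/mol for the barrier in electronic energy above the reactant at its lowest located minimum at ωB97M-V/def2-TZVP//B3LYP-D3(BJ)/def2-SVP in the gas phase lies 4.4 kcal/mol under the calculated value.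

Next, walk around the reacting atoms. Begin at C1, where the optimised structure has an H1-C1 distance of 1.10 Å at the reactant end of the path, and the saddle point then has an H1-C1 distance of 1.35 Å at the transition state. Cross over to the oxygen. There you have an H1-O8 distance of 0.98 Å at the product end of the path, and the saddle point has an H1-O8 distance of 1.27 Å at the transition state. The forecast of 1.25 Å for H1-O8 is 0.02 Å shorter than the calculated value and counts as a hit.

What about selenium? Its bond to the chain starts from a C7-Se3 distance of 2.00 Å at the reactant end of the path and reaches a C7-Se3 distance of 2.37 Å at the transition state. The forecast of 2.25 Å for C7-Se3 is 0.12 Å shorter than the calculated value and counts as a hit.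

A word on terms before you go on: by bond order is meant the Wiberg bond order in the IAO basis, by charge the IAO charge, at B3LYP-D3(BJ)/def2-SVP. Take the two heteroatoms of the selenoxide unit, and you find Se3 with a charge of 1.10 e at the reactant end of the path and then Se3 with a charge of 0.77 e at the transition state. Its oxygen partner appears as O8 with a charge of -0.89 e at the reactant end of the path and then O8 with a charge of -0.71 e at the transition state.

How far has each bond come? The saddle point carries a bond order of 0.42 for H1-O8 and a bond order of 0.46 for H1-C1. Beside these stand a bond order of 0.53 for C7-Se3 and a bond order of 1.29 for C1-C7. As shares of the whole change, H1-O8 has made 52% of its change in bond order, and H1-C1 has made 51% of its change in bond order. For the selenium side, C7-Se3 has made 37% of its change in bond order. The three forming and breaking bonds have made 47% of their change in bond order on average. The path runs in one stage. The blind forecast that the transition state would be central holds: the saddle point is central.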